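`C/[N+:8]([O-:1])=[CH:3]/c1ccc(F)cc1.C[C:7]#[CH:9]>>C[N:8]1[O:1][C:7](C)=[CH:9][C@H:3]1c1ccc(F)cc1`

`CC(C)(C)/[CH:3]=[N+:8](/C)[O-:1].C[C:7]#[CH:9]>>CC(C)(C)[C@H:3]1[N:8](C)[O:1][C:7](C)=[CH:9]1`

Taken from left to right as drawn, each of the two reactions is a 1,3-dipolar cycloaddition of a nitrone to an alkyne.

The same alkyne stands on the left-hand side of both the 4-fluorophenyl member and the tert-butyl member: a triple bond between C7 and C9, with a methyl group on C7 and a hydrogen on C9. Its partner on that side is in each case a nitrone with C3 double-bonded to N8, a methyl group on N8, and O1 singly bonded to N8; N8 bears a formal positive charge and O1 a formal negative charge. The right-hand side of each reaction is a single neutral molecule, a five-membered ring running O1, N8, C3, C9, C7 and back to O1. Two bonds stand there that the left-hand side lacks: the new bonds C3-C9 and O1-C7. C3-N8 drops to a single bond, C9-C7 drops to a double bond, and the formal charges on N8 and O1 are gone. The one changed group sits on C3, an atom whose bonds change: the 4-fluorophenyl member has a 4-fluorophenyl group there, the tert-butyl member a tert-butyl group. On the left-hand side that group stands on the doubly bonded C3 of the nitrone; on the right-hand side it stands on the ring atom C3, between N8 and C9.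

Lower means more negative or less positive, and a lower member is named only where the two differ by more than 1.0 kcal/mol; reactants and products keep the structures optimised at B3LYP-D3(BJ)/def2-SVP, at whichever level their energy is computed; neither the kind of energy nor the medium changes: each number is an electronic reaction energy in the gas phase; one definition serves both members: right-hand side less left-hand side, taken between the separate, relaxed molecules of the two sides.

The 4-fluorophenyl member has a reaction energy of -44.2 kcal/mol at B3LYP-D3(BJ)/def2-SVP, the tert-butyl member one of -51.3 kcal/mol; the tert-butyl member's reaction energy is the lower of the two, by 7.1 kcal/mol.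

Taken at B3LYP-D3(BJ)/def2-TZVP, the reaction energy is -37.5 kcal/mol in the 4-fluorophenyl member's case and -44.4 kcal/mol in the tert-butyl member's; the tert-butyl member's reaction energy is the lower of the two, by 6.9 kcal/mol.

Run the tert-butyl member's reaction forwards and the 4-fluorophenyl member's backwards, on paper: the energy of that exchange is the tert-butyl member's reaction energy less the 4-fluorophenyl member's.

Putting B3LYP-D3(BJ)/def2-TZVP in place of B3LYP-D3(BJ)/def2-SVP shifts the 4-fluorophenyl member's reaction energy by +6.7 kcal/mol and the tert-butyl member's by +6.9 kcal/mol; that takes the difference from -7.1 kcal/mol to -6.9 kcal/mol: a change of 0.2 kcal/mol.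

From 461 reactions of this class 482 pairs were formed and counted: 0.6 kcal/mol is the median size of a difference's change, 7.5 kcal/mol that of a reaction energy's shift; in eight pairs out of ten the change is 1.1 kcal/mol or less; a lower member is named at B3LYP-D3(BJ)/def2-SVP in 315 pairs; at B3LYP-D3(BJ)/def2-TZVP that member stays lower in 285, gives way in none, and the call is too close in 30; this pair was itself counted for the class.

For one more pair from the class, no correction is applied: the difference at B3LYP-D3(BJ)/def2-SVP is taken over at B3LYP-D3(BJ)/def2-TZVP, and eight times out of ten that misses by 1.1 kcal/mol or less; in 285 of the 315 ranked pairs the lower member stays the same; a difference changes by 0.6 kcal/mol in the median, a reaction energy on its own shifts by 7.5 kcal/mol: at least twice as much; the 1.1 kcal/mol reflects how the differences scatter, not how accurate either level is.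

In this pair the difference changes by 0.2 kcal/mol, within the rule's 1.1 kcal/mol; the tert-butyl member stays the lower member, at B3LYP-D3(BJ)/def2-SVP and at B3LYP-D3(BJ)/def2-TZVP.

How often such an estimate holds was counted on some computed cases of the class; for further cases it may hold less often.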